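Question: what does "the barrier" of this one step mean, and which numbers can be quoted for its saddle point?

Answer: start from the structures. The azide `C=CC[N:2]=[N+:7]=[N-:4]` carries an allyl group on N2, and N7 stands between N2 and the end nitrogen N4, which bears no substituent. The alkyne `FC(F)C[C:6]#[CH:8]` has a difluoroethyl group on C6 and a hydrogen on C8. The step as drawn is `C=CC[N:2]=[N+:7]=[N-:4].FC(F)C[C:6]#[CH:8]>>C=CC[n:2]1[n:7][n:4][cH:8][c:6]1CC(F)F`.

As drawn, from left to right, this step is a 1,3-dipolar cycloaddition of an azide to an alkyne.

Two bonds form, N2-C6 and N4-C8, which joins the nitrogen bearing the allyl group to the carbon bearing the difluoroethyl group. At the transition state the reacting atoms form a ring of five atoms.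

Two questions are open. How high is the climb to that saddle point? And what becomes of the number when the structures stay as they are and the energy alone is evaluated anew?

A barrier needs a convention to have a meaning. Here, unless something else is named, an energy here is an electronic energy at ωB97M-V/def2-TZVP on geometries from B3LYP-D3(BJ)/def2-SVP in the gas phase and a barrier is counted from the separated molecules. On this footing the step has a barrier of 18.7 kcal/mol at ωB97M-V/def2-TZVP//B3LYP-D3(BJ)/def2-SVP in the gas phase, in electronic energy, above the separated molecules.

That is one correct number for this saddle point, and others stand beside it. Side by side, the barrier in electronic energy above the separated molecules in the gas phase, always with the saddle point and the minima on both sides as optimised at B3LYP-D3(BJ)/def2-SVP, comes to 11.6 kcal/mol at B3LYP-D3(BJ)/def2-SVP, 10.7 kcal/mol at B3LYP-D3(BJ)/6-31G(d), 15.3 kcal/mol at M06-2X/6-31G(d), 18.4 kcal/mol at ωB97X-D/6-311+G(d,p) and 18.7 kcal/mol at ωB97M-V/def2-TZVP.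

Each of these values can then be set against the one from the level that supplied the geometries. In the first comparison, from B3LYP-D3(BJ)/def2-SVP to B3LYP-D3(BJ)/6-31G(d)//B3LYP-D3(BJ)/def2-SVP the barrier, counted from the separated molecules, moves by 0.9 kcal/mol: the two values count as about the same; both barriers are in electronic energy in the gas phase. In the second, from B3LYP-D3(BJ)/def2-SVP to M06-2X/6-31G(d)//B3LYP-D3(BJ)/def2-SVP the barrier, counted from the separated molecules, rises by 3.7 kcal/mol; both barriers are in electronic energy in the gas phase. In the third, from B3LYP-D3(BJ)/def2-SVP to ωB97X-D/6-311+G(d,p)//B3LYP-D3(BJ)/def2-SVP the barrier, counted from the separated molecules, rises by 6.8 kcal/mol; both barriers are in electronic energy in the gas phase.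

Where does the step lead? The product as drawn holds a five-membered ring of three nitrogens and two carbons. The allyl group stays on N2, the difluoroethyl group stays on C6, and the hydrogen stays on C8.

The step has a -72.0 kcal/mol reaction energy at B3LYP-D3(BJ)/def2-SVP in the gas phase, in electronic energy, between the minima at the two ends of the path. It also has a -73.7 kcal/mol reaction energy at ωB97M-V/def2-TZVP//B3LYP-D3(BJ)/def2-SVP in the gas phase, in electronic energy, between the minima at the two ends of the path.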